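The bonds to be made and broken stand in `C[n:7]1[n:3][n:4][c:8](-c2ccc(Cl)o2)[n:2]1>>C[N-:7][N+:2]#[C:8]c1ccc(Cl)o1.[N:3]#[N:4]`: C8-N4 and N7-N3 break, and each link that the products keep already joins the same atoms in the reactant. As drawn, from left to right, this step is a loss of dinitrogen from a 2,5-disubstituted tetrazole to a nitrile imine.

What is the reactant? `C[n:7]1[n:3][n:4][c:8](-c2ccc(Cl)o2)[n:2]1` is a neutral molecule built on a five-membered ring of four nitrogen atoms and one carbon atom. Going round this ring, the atoms run N7, N3, N4, C8, N2 and back to N7.

Which groups stand on the reacting atoms? N7 carries a methyl group. C8, the one carbon of the ring, carries a furan ring, joined through a furan carbon next to the furan oxygen. A chlorine atom is bonded to the other furan carbon next to that oxygen, so the chlorine stands on the substituent and outside the reacting ring. N2, N3 and N4 carry no group. N2 lies between the two substituted ring atoms, C8 and N7, while N3 and N4 are neighbours and lie on the other side of the ring.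

What do the two cuts do to the ring? C8-N4 and N7-N3 lie on either side of the N3-N4 unit. Cutting both opens the ring and divides its atoms into two sets: N3 and N4 in one, and C8, N2 and N7 in the other.

What does the smaller set become? N3 and N4 leave as dinitrogen, `N#N`, drawn with a triple bond between them.

What does the other set become? It is the open chain `C[N-:7][N+:2]#[C:8]c1ccc(Cl)o1`, in which the atoms are linked in the sequence C8, N2, N7. As drawn, C8 and N2 share a triple bond, N2 bears a formal positive charge, and N7 bears a formal negative charge. The two charges stand on neighbouring atoms, and the product as a whole is neutral.

What happens to the substituents? The methyl group is still on N7, and the furan ring is still on C8, with its chlorine atom in place. Both groups appear in the product as they do in the reactant.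

At B3LYP-D3(BJ)/def2-SVP in the gas phase: electronic energies, counted from the minimum at the reactant end of the path; a bond's progress is the share made of its change in Wiberg bond order between the path's two ends.

The step has a barrier of 43.7 kcal/mol and a reaction energy of +21.2 kcal/mol.

The saddle point in numbers: C8-N4 1.80 Å (bond order 0.54) and N7-N3 2.09 Å (bond order 0.37).

The 328 steps of its class, computed alike, have a median of 68% for how far the two breaking bonds have come at the saddle point, and eight of ten lie between 67% and 71%; here it is 66% on the mean: this step lies at the lower edge of that span, within a point of its end.

These steps split at their median reaction energy, +20.2 kcal/mol: the less uphill half has its saddle points at a median of 68%, the other half at 68%: within a point of each other: in this class the two halves do not part; this step is of the more uphill half.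

Its class beside two others computed alike, in the order of their median reaction energies; each gives that median and the median of how far the bonds have come at the saddle points: a 1,5-electrocyclisation of an N-vinyl nitrile imine, 108 steps: -39.9 kcal/mol, 26%; a Diels-Alder reaction of a 2-pyrone with an alkyne, 375 steps: -32.2 kcal/mol, 33%; this step's class, 328 steps: +20.2 kcal/mol, 68%.

In this step's class the bonds have come within 3 points of the class's median in eight of ten or more of the steps: so much to allow for on a next step of the class. At the more reliable ωB97M-V/def2-TZVP the median reaction energy for the 1,5-electrocyclisation of an N-vinyl nitrile imine would be about -51 kcal/mol in place of -39.9 kcal/mol.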